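Student: How does this azide react with this alkyne, and how high is the barrier?

Tutor: Let us begin with the step as drawn: `Fc1c(F)c(F)c([N:8]=[N+:1]=[N-:5])c(F)c1F.c1coc([C:4]#[CH:6])n1>>Fc1c(F)c(F)c(-[n:8]2[n:1][n:5][cH:6][c:4]2-c2ncco2)c(F)c1F`. Take the left-hand partner. N8 sits on a benzene ring, and the other five carbons of that ring each carry a fluorine. Two of those fluorines stand on the carbons right beside the one that bears N8. From N8 the chain runs on to N1, which carries a formal positive charge, and then to N5, which carries a formal negative charge. Now the right-hand partner. C4 and C6 are joined by a triple bond. C4 bears an oxazole ring, attached through the ring carbon that stands between its oxygen and its nitrogen. C6 carries one hydrogen.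

Turn to the right of the arrow. The product holds a five-membered ring of three nitrogens and two carbons. Read around that ring and you meet N8, N1, N5, C6 and C4, so two bonds form: N8-C4 and N5-C6. The fluorinated ring stays on N8 and the oxazole ring stays on C4, which puts those two groups on neighbouring ring atoms.

As drawn, from left to right, this step is a 1,3-dipolar cycloaddition of an azide to an alkyne.

Two conventions are needed for the numbers that come next. For the energies, unless the sentence names something else, read every energy as electronic energy at B3LYP-D3(BJ)/def2-SVP in the gas phase and every barrier as measured from the complex of the two partners. For the bonds, by bond order is meant the Wiberg bond order in the IAO basis. Along this route, the path has a single stage.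

Where does the transition state lie? In the calculation, the transition state comes at 29% of the stretch of the path in which the bonds change. Look there at the pair N8 and C4, and at the pair N5 and C6. On the computed path, at 29% of the stretch of the path in which the bonds change, the electronic energy at B3LYP-D3(BJ)/def2-SVP in the gas phase is 20.2 kcal/mol above the complex of the two partners, with N8-C4 at 2.28 Å (bond order 0.22), N5-C6 at 2.07 Å (0.36).

How high is the barrier? The calculation puts it at a 20.2 kcal/mol barrier at B3LYP-D3(BJ)/def2-SVP in the gas phase, in electronic energy, above the complex of the two partners. Beside it stands a 24.1 kcal/mol barrier at ωB97M-V/def2-TZVP//B3LYP-D3(BJ)/def2-SVP in the gas phase, in electronic energy, above the complex of the two partners.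

How far have the two forming bonds changed at that point? At the transition state the two forming bonds stand, on average, at 22% of their change in bond order; under 40% counts as early and over 60% as late, so it is early; the per cent of the stretch measures something else, the place on the way.

Now turn once more to N8-C4 and N5-C6. Along the computed path, at 97% of the stretch of the path in which the bonds change, the electronic energy at B3LYP-D3(BJ)/def2-SVP in the gas phase is 43.3 kcal/mol below the complex of the two partners, with N8-C4 at 1.48 Å (bond order 1.10), N5-C6 at 1.38 Å (1.29). From the point at 97% of that stretch the energy has 19.5 kcal/mol yet to fall to the minimum at the product end of the path. The step as a whole has a -62.8 kcal/mol reaction energy at B3LYP-D3(BJ)/def2-SVP in the gas phase, in electronic energy, between the minima at the two ends of the path.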